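Which bonds have to change in `C[Se@@:7]([CH2:1][C:3](c1ccc(Br)cc1)=[CH2:9])=[O:5]>>C[Se:7][O:5][CH2:9][C:3](c1ccc(Br)cc1)=[CH2:1]`?

C9-O5 has to form and C1-Se7 has to break. As drawn, from left to right, this step is a [2,3]-sigmatropic rearrangement of an allylic sulfoxide or selenoxide (the Mislow-Evans type). The reactant is a selenoxide: Se7 carries a methyl group, is drawn doubly bonded to O5, and holds the allylic methylene carbon C1. C1 is joined to C3, which carries a phenyl ring with bromine in the para position and is drawn doubly bonded to the terminal methylene carbon C9. In the product, O5 stands between Se7 and C9, and C1 is the terminal methylene carbon. Oxygen now sits on the carbon at the opposite end of the three-carbon unit from the one that held selenium. Se7-O5 drops to a single bond, C3-C1 rises to a double bond, and C9-C3 drops to a single bond. Se7 is drawn as a stereocentre in the reactant and carries no such mark in the product. At the saddle point, the reacting atoms Se7, O5, C9, C3 and C1 form a ring of five atoms.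

The barriers told here are electronic energies, all at B3LYP-D3(BJ)/def2-SVP; no structure was relaxed in a solvent model: each such model acts on the gas-phase geometries as they are; as its zero a barrier has the reactant at its lowest located minimum. The barrier of this step is 10.8 kcal/mol in the gas phase, 11.8 kcal/mol in a conductor-like polarizable continuum model of toluene, and the shift is +1.0 kcal/mol. Among the steps counted for the class, 157 in all, eight of ten shifts lie from +1.0 kcal/mol to +1.8 kcal/mol, around a median of +1.5 kcal/mol; this step, itself counted, lies at the lower edge of that span. With a further step of the class in view, the barrier in the conductor-like model of toluene is estimated as the one in the gas phase plus 1.5 kcal/mol; the margin that goes with the estimate is 0.5 kcal/mol (so far does the span reach from its median); the margin is as wide as the shift scatters in the class and says nothing of a model's accuracy. Worked through for this step, 10.8 kcal/mol plus 1.5 kcal/mol equals 12.3 kcal/mol; in the conductor-like model of toluene the calculation finds 11.8 kcal/mol, and that leaves 0.5 kcal/mol, inside the margin; without the 1.5 kcal/mol of the rule the gap is 1.0 kcal/mol.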